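Let me start with what the forecaster could see, and what not. It had the two drawn structures, the list of bonds that change, the level and the medium. It had no energy, no length and no bond order from any calculation.

I read the structures myself. The reactant is `N[c:8]1[n:2][n:9][nH][c:3]1N`, a five-membered ring with three nitrogens and two carbons. Each carbon carries an amino group. The product is `N[C:8]1=[N:2][N:9]2N[C:3]21N`. One new bond appears: C3-N9 forms. No bond is cleaved. C3 and N9 are both joined to the ring nitrogen that bears the hydrogen, so the new bond closes a ring of three atoms. The remaining atoms, C3, C8, N2 and N9, make a ring of four. The two rings share the new bond. In the product C3 has four single bonds.

Now the forecast. The forecaster reasoned that the only price of the step is giving up the delocalised ring and building two small fused rings. It thought both costs heavy. The amino groups should, in the forecaster's view, feed density into the ring and leave the flat reactant comfortable. It reasoned that C3 would then be a poor partner for the lone pair on N9. The forecaster concluded that the product should lie high above the reactant. From that it inferred that the transition state should look like the product. It expected the ring to be puckered there and the new bond to be close to its final length. The barrier was expected to be high.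

On to the calculation. I take the geometry before anything else. The saddle point has C3-N9 at 1.92 Å at the transition state, and the path ends with C3-N9 at 1.47 Å at the product end of the path. The vibration that carries the molecule over shows a single imaginary frequency of 748i cm-1.

How much of a bond is that? A word on definitions: the bond orders are of Wiberg's kind, in the IAO basis and the charges are IAO charges, at B3LYP-D3(BJ)/def2-SVP. The calculation gives C3-N9 with a bond order of 0.40 at the transition state, and C3-N9 stands at 35% of its change in bond order. The neighbours come next: I find C3-C8 with a bond order of 0.92, C8-N2 with a bond order of 1.74 and N9-N2 with a bond order of 1.09. As for the course of events, along the path the bonds change in one stage.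

I check the charges on the two atoms that join. The calculation starts from C3 with a charge of 0.15 e at the reactant end of the path and N9 with a charge of -0.13 e. At the top it gives C3 with a charge of 0.30 e at the transition state and N9 with a charge of -0.34 e.

Now the energies, and a convention for them: unless something else is named, an energy here is an electronic energy at ωB97M-V/def2-TZVP on geometries from B3LYP-D3(BJ)/def2-SVP in the gas phase, and a barrier is counted from the minimum at the reactant end of the path. The calculation gives a reaction energy of 64.2 kcal/mol in electronic energy between the minima at the two ends of the path at ωB97M-V/def2-TZVP//B3LYP-D3(BJ)/def2-SVP in the gas phase. For the climb I look at three methods: the same saddle point gives a barrier in electronic energy above the minimum at the reactant end of the path in the gas phase of 92.4 kcal/mol at B3LYP-D3(BJ)/def2-SVP, 91.5 kcal/mol at M06-2X/def2-TZVP and 89.2 kcal/mol at ωB97M-V/def2-TZVP.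

I go through the guesses one at a time. On the length of the new bond: the blind forecast of 1.75 Å for C3-N9 at the transition state came out 0.17 Å too short. On where the saddle point sits along the path: the blind forecast that the transition state would be late does not hold: the transition state is early. On the height of the climb: the blind forecast of 72.0 kcal/mol for the barrier in electronic energy above the minimum at the reactant end of the path at ωB97M-V/def2-TZVP//B3LYP-D3(BJ)/def2-SVP in the gas phase came out 17.2 kcal/mol too low.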